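The forecaster has the drawn structures, the bonds that change and the question in front of it, and it has no number of the calculation: no energy, no length, no charge. So let us put on the board what it sees, and nothing more.

`C#[C:2][C@@H:3](C)/[N:5]=[NH+:4]/[C-:9](C)C>>C#[C:2][C:9](C)(C)[NH:4]/[N:5]=[CH:3]\C`

Let us read this from left to right, slowly. On the left, C3 carries a hydrogen, a methyl group, the alkynyl group through C2, and N5. The two nitrogens are joined by a double bond. N4 bears a hydrogen and the formal positive charge, and it is attached to C9, which has two methyl groups and the formal negative charge. On the right, no formal charge remains. C9 now carries C2, its two methyl groups and N4. The two nitrogens are joined by a single bond, and C3 keeps its hydrogen and its methyl group. So C9-C2 forms, C3-C2 breaks and C3-N5 rises to a double bond. The alkynyl group moves from C3 to C9, with the two nitrogens lying between those carbons.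

What would somebody make of this with no computer at hand? The forecaster reasoned that C9 would be a high-energy carbanion primed to collapse. It expected a strongly exothermic step because a charge-separated reactant would give a neutral covalent product. It concluded that the transition state should lie early. C3-C2 should then be only moderately stretched, and C9-C2 should still be long. The forecaster pictured the alkynyl carbon bridging the two centres. It expected the barrier to be the energy needed to loosen C3-C2 enough for that bridging to begin.

Now we take the calculation, one question at a time. How many stages do we have to draw? The saddle point has a single imaginary frequency of 575i cm-1, and the path has a single stage.

Let us measure the bond that the alkynyl group is heading for. The calculation has C9-C2 at 1.48 Å at the product end of the path and C9-C2 at 2.00 Å at the transition state. The forecast of 2.30 Å for C9-C2 came out 0.30 Å too long.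

Then comes the bond that the alkynyl group is leaving. Here the optimised structures have C3-C2 at 1.48 Å at the reactant end of the path and C3-C2 at 1.71 Å at the transition state. The forecast of 1.90 Å for C3-C2 came out 0.19 Å too long. Across the saddle point, of the stretching of the two forming and breaking bonds in the imaginary mode, C9-C2 makes up 77%.

How high is this saddle point? Energies are given in electronic energy at M06-2X/def2-TZVP//B3LYP-D3(BJ)/def2-SVP in the gas phase, unless something else is named, and a barrier is counted from the minimum at the reactant end of the path. The step faces a 53.1 kcal/mol barrier in electronic energy above the minimum at the reactant end of the path at M06-2X/def2-TZVP//B3LYP-D3(BJ)/def2-SVP in the gas phase. The blind forecast of 14.0 kcal/mol for the barrier in electronic energy above the minimum at the reactant end of the path at M06-2X/def2-TZVP//B3LYP-D3(BJ)/def2-SVP in the gas phase came out 39.1 kcal/mol too low.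

That brings us to the look of the transition state, and we need our terms on the board. Charges are IAO charges and bond orders are Wiberg bond orders in the IAO basis, at B3LYP-D3(BJ)/def2-SVP. The saddle point carries C9-C2 with a bond order of 0.45 at the transition state and C3-C2 with a bond order of 0.72. On the nitrogen side, the structure has C9-N4 with a bond order of 1.25 and C3-N5 with a bond order of 1.25.

We add the charges in pairs, each atom at both points. On the board we write 0.06 e on C9 at the reactant end of the path beside 0.20 e on C9 at the transition state. Next to those go -0.04 e on C2 at the reactant end of the path and -0.11 e on C2 at the transition state.

Now we ask how far the two carbon-carbon bonds have come. C9-C2 stands at 45% of its change in bond order, and C3-C2 stands at 30% of its change in bond order. At the transition state, C9-C2 is further along than C3-C2. On average the two forming and breaking bonds stand at 37% of their change in bond order at the transition state. The blind forecast that the transition state would be early holds: this is an early transition state.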